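`[F:8][C:5][F:1].CC(C)(c1cccc(F)c1)[C:6]#[CH:4]>>CC(C)(c1cccc(F)c1)[C:6]1=[CH:4][C:5]1([F:8])[F:1]`

`[F:8][C:5][F:1].COc1ccccc1C(C)(C)[C:6]#[CH:4]>>COc1ccccc1C(C)(C)[C:6]1=[CH:4][C:5]1([F:8])[F:1]`

Taken from left to right as drawn, each of the two reactions is an addition of a singlet carbene to an alkyne (a cyclopropene forms).

In both reactions the left-hand side holds the same carbene, in which C5 carries the two fluorine atoms F8 and F1 and no other atom, and a terminal alkyne whose triple bond runs between C4, which bears a hydrogen, and C6. In both, C6 is attached to a saturated carbon bearing two methyl groups, and that carbon carries an aryl ring. The right-hand side of each reaction is one molecule. It has two bonds that the left-hand side has not: C5-C4 and C5-C6. The bond C4-C6, triple on the left-hand side, is a double bond on the right-hand side. No bond between these atoms is gone. Each product contains a cyclopropene, a three-membered ring. Its ring atoms are C4, C5 and C6, with F8 and F1 both on C5.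

The one group that is changed is that aryl ring. The 3-fluorophenyl member has a fluorine atom at ring position three, counted from the point of attachment; the 2-methoxyphenyl member has a methoxy group at ring position two. On the left-hand side this ring stands on no atom whose bonds change and next to none: the carbon with the two methyl groups lies between the ring and C6. On the right-hand side it holds the same place, with C6 now a member of the three-membered ring.

A reaction energy is, for both members, the difference between the separate, relaxed molecules of the two sides, left-hand side subtracted from right-hand side; structures are not part of the comparison: reactants and products are those optimised at B3LYP-D3(BJ)/def2-SVP for both levels; lower means more negative or less positive, and a lower member is named only where the two differ by more than 1.0 kcal/mol; neither the kind of energy nor the medium changes: each number is an electronic reaction energy in the gas phase.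

The 3-fluorophenyl member has a reaction energy of -54.2 kcal/mol at B3LYP/def2-SVP, the 2-methoxyphenyl member one of -55.5 kcal/mol, so that the 2-methoxyphenyl member lies 1.3 kcal/mol lower.

At B3LYP-D3(BJ)/def2-SVP the reaction energy of the 3-fluorophenyl member is -57.8 kcal/mol and that of the 2-methoxyphenyl member -60.1 kcal/mol: the 2-methoxyphenyl member is lower in reaction energy by 2.3 kcal/mol.

The 2-methoxyphenyl member's reaction energy less the 3-fluorophenyl member's equals the energy of an exchange on paper, in which the 2-methoxyphenyl member's reaction runs forwards and the 3-fluorophenyl member's backwards.

The 3-fluorophenyl member's reaction energy shifts by -3.6 kcal/mol between B3LYP/def2-SVP and B3LYP-D3(BJ)/def2-SVP; the 2-methoxyphenyl member's shifts by -4.6 kcal/mol; that takes the difference from -1.3 kcal/mol to -2.3 kcal/mol: a change of 1.0 kcal/mol.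

In this class, where 249 pairs of 147 reactions are counted, the median shift of a reaction energy is 4.6 kcal/mol in size, the median change of a difference 0.3 kcal/mol; eight in ten differences change by 0.8 kcal/mol or less; of 67 pairs with a lower member at B3LYP/def2-SVP, that member is still the lower at B3LYP-D3(BJ)/def2-SVP in 54, the other one in 1, and the call is too close in 12; this pair was itself counted for the class.

For one more pair from the class, the difference at B3LYP/def2-SVP is kept as the estimate at B3LYP-D3(BJ)/def2-SVP, with 0.8 kcal/mol either way covering eight cases out of ten; the ranking is kept in 54 of 67 ranked pairs; for a single reaction energy the median shift is 4.6 kcal/mol: at least twice a difference's 0.3 kcal/mol; what is measured is the change of level, not the error of either level.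

For this pair the rule is off by 1.0 kcal/mol, a miss outside the 0.8 kcal/mol that covers eight pairs in ten; the ranking is the same both times: the 2-methoxyphenyl member lies lower at B3LYP/def2-SVP and at B3LYP-D3(BJ)/def2-SVP.

How often such an estimate holds was counted on some computed cases of the class; for further cases it may hold less often.

The reaction energies are better taken from ωB97M-V/def2-TZVP, which on the same geometries gives -51.0 kcal/mol for the 3-fluorophenyl member and -52.7 kcal/mol for the 2-methoxyphenyl member.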